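`COC(=O)C[n:6]1[n:5][n:3][c:2](C(F)(F)F)[n:8]1`

What happens to the bonds of this tetrazole when it gives up dinitrogen, and how high is the barrier?

Start with the groups on the ring. The ring holds five atoms, four nitrogens and one carbon, and reading around it gives N6, N5, N3, C2, N8. C2, the one ring carbon, carries a trifluoromethyl group. N6 carries a methylene, and that methylene is joined to the carbonyl carbon of a methyl ester. N5, N3 and N8 carry no substituent. The two substituted ring atoms, C2 and N6, are both bonded to N8, while N5 and N3, bonded to each other, complete the ring. Here is the whole step with its labels: `COC(=O)C[n:6]1[n:5][n:3][c:2](C(F)(F)F)[n:8]1>>COC(=O)C[N-:6][N+:8]#[C:2]C(F)(F)F.[N:5]#[N:3]`.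

The step drawn here, read from left to right, is a loss of dinitrogen from a 2,5-disubstituted tetrazole to a nitrile imine.

Now look at which ring bonds have to go. Two bonds break, C2-N3 and N6-N5. These are the two bonds that tie the pair N5 and N3 to the rest of the ring, one at each end of the pair. With both gone the ring is open, and the pair leaves as a separate molecule, `[N:5]#[N:3]`, in which N5-N3 is drawn as a triple bond. The other three ring atoms stay joined as an open chain, C2, N8, N6, in `COC(=O)C[N-:6][N+:8]#[C:2]C(F)(F)F`. In that chain C2-N8 is drawn as a triple bond, N8 bears a formal positive charge and N6 a formal negative charge. The trifluoromethyl group stays on C2 and the methylene stays on N6. The ester group takes no part: none of its bonds changes between the two sides of the drawing.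

Both barriers count from the reactant at its lowest located minimum, at B3LYP-D3(BJ)/def2-SVP in the gas phase, with geometries and harmonic frequencies of that level; in this class one molecule passes through the saddle point. Added here is the change in zero-point energy, the energy that a molecule's vibrations keep even at absolute zero. This reaction's barrier: 43.2 kcal/mol in electronic energy, 39.5 kcal/mol with zero-point energy; the correction is -3.7 kcal/mol. 197 reactions counted for the class: a median correction of -3.7 kcal/mol, four in five between -3.9 kcal/mol and -3.6 kcal/mol. Among these reactions a correction of -3.7 kcal/mol brought the electronic barrier to the one with zero-point energy, within a margin of 0.2 kcal/mol, in at least four cases in five. Here: 43.2 kcal/mol less 3.7 kcal/mol leaves 39.5 kcal/mol, against 39.5 kcal/mol computed: 0.0 kcal/mol apart, inside the margin.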